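The reactant `Clc1ccc([C@@H:9]([C:2]#[CH:8])[O:4][CH:1]=[CH2:7])cc1` carries three groups on the stereocentre C9: a para-chlorophenyl ring, the terminal alkyne C2-C8, and the oxygen O4 of a vinyl ether whose carbons are C1 and C7. Read along the chain, C7, C1, O4, C9, C2 and C8 are six atoms in a row, and at the saddle point the reacting atoms form a ring of six atoms. In the product `Clc1ccc([CH:9]=[C:2]=[CH:8][CH2:7][CH:1]=[O:4])cc1` the bond C7-C8 forms and the bond O4-C9 breaks. Around them C1-O4 rises to a double bond, giving the aldehyde, and C9-C2 rises to a double bond. C7-C1 drops to a single bond, while the triple bond of the alkyne becomes the second double bond of an allene attached to the aryl ring.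

How high is the barrier of this one step, and how does its value depend on the way it is quoted? A convention comes before any value: the level is ωB97M-V/def2-TZVP//B3LYP-D3(BJ)/def2-SVP in the gas phase and the energies are given in electronic energy, unless something else is named; a barrier is counted from the reactant at its lowest located minimum. Under that convention the calculation gives a barrier in electronic energy above the reactant at its lowest located minimum at ωB97M-V/def2-TZVP//B3LYP-D3(BJ)/def2-SVP in the gas phase that comes to 30.1 kcal/mol.

The kind of energy is varied next. Including the vibrational ground state, going from electronic energy to electronic energy with zero-point energy at B3LYP-D3(BJ)/def2-SVP in the gas phase lowers the barrier, counted from the reactant at its lowest located minimum, by 1.8 kcal/mol. With thermal terms, going from electronic energy to enthalpy at B3LYP-D3(BJ)/def2-SVP in the gas phase lowers the barrier, counted from the reactant at its lowest located minimum, by 2.0 kcal/mol. For the harmonic free energy, going from electronic energy to free energy (harmonic, 1 atm) at B3LYP-D3(BJ)/def2-SVP in the gas phase lowers the barrier, counted from the reactant at its lowest located minimum, by 1.4 kcal/mol. In the treatment of low modes after Grimme, the entropy of each vibration is interpolated between that of a harmonic oscillator and that of a free rotor, moving toward the rotor as the vibration gets softer, while zero-point energy and enthalpy remain harmonic. With this treatment and the other standard state, the computed result is a barrier in free energy (low modes after Grimme, 1 M) above the reactant at its lowest located minimum at ωB97M-V/def2-TZVP//B3LYP-D3(BJ)/def2-SVP in the gas phase that comes to 28.7 kcal/mol.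

What do other functionals and basis sets return for the same geometries? Side by side, on the geometries optimised at B3LYP-D3(BJ)/def2-SVP, the saddle point's and those of the minima on both sides, the barrier in electronic energy above the reactant at its lowest located minimum in the gas phase comes to 23.6 kcal/mol at B3LYP-D3(BJ)/def2-SVP, 31.1 kcal/mol at M06-2X/def2-TZVP, 29.3 kcal/mol at ωB97X-D/6-311+G(d,p), 31.6 kcal/mol at ωB97X-D/def2-SVP and 30.1 kcal/mol at ωB97M-V/def2-TZVP. Against the level of the geometry itself, going from B3LYP-D3(BJ)/def2-SVP to M06-2X/def2-TZVP//B3LYP-D3(BJ)/def2-SVP, in electronic energy in the gas phase, raises the barrier, counted from the reactant at its lowest located minimum, by 7.5 kcal/mol. Likewise, going from B3LYP-D3(BJ)/def2-SVP to ωB97X-D/6-311+G(d,p)//B3LYP-D3(BJ)/def2-SVP, in electronic energy in the gas phase, raises the barrier, counted from the reactant at its lowest located minimum, by 5.7 kcal/mol, and going from B3LYP-D3(BJ)/def2-SVP to ωB97X-D/def2-SVP//B3LYP-D3(BJ)/def2-SVP, in electronic energy in the gas phase, raises the barrier, counted from the reactant at its lowest located minimum, by 8.0 kcal/mol.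

The continuum media remain. For acetonitrile, going from the gas phase to a conductor-like polarizable continuum model of acetonitrile at B3LYP-D3(BJ)/def2-SVP, in electronic energy, moves the barrier, counted from the reactant at its lowest located minimum, by 0.1 kcal/mol, which counts as about the same, and going from the gas phase to the SMD (solvation model based on density) continuum model of acetonitrile at B3LYP-D3(BJ)/def2-SVP, in electronic energy, moves the barrier, counted from the reactant at its lowest located minimum, by 0.4 kcal/mol, which counts as about the same. For toluene, going from the gas phase to a conductor-like polarizable continuum model of toluene at B3LYP-D3(BJ)/def2-SVP, in electronic energy, moves the barrier, counted from the reactant at its lowest located minimum, by 0.0 kcal/mol, which counts as about the same, and going from the gas phase to the SMD (solvation model based on density) continuum model of toluene at B3LYP-D3(BJ)/def2-SVP, in electronic energy, moves the barrier, counted from the reactant at its lowest located minimum, by 0.9 kcal/mol, which counts as about the same.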